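Look at the reaction as drawn and ask what sits on or next to each reacting atom: `CC(=O)[C:7]#[N+:1][O-:9].CCOC(=O)[C:2]#[CH:4]>>CCOC(=O)[c:2]1[o:9][n:1][c:7](C(C)=O)[cH:4]1`. As drawn, from left to right, this step is a 1,3-dipolar cycloaddition of a nitrile oxide to an alkyne.

Start with the molecule on the left, `CC(=O)[C:7]#[N+:1][O-:9]`. Its reacting atoms form a chain of three: C7, N1 and O9. What does C7 carry? An acetyl group, attached through its carbonyl carbon, and C7 has a triple bond to N1. N1 bears the formal plus charge and has no substituent beyond its two neighbours in the chain. O9 bears the formal minus charge and stands at the end of the chain, bonded to N1 alone.

Now the partner, `[CH:4]#[C:2]C(=O)OCC`. It offers two reacting atoms, C4 and C2, joined by a triple bond. C4 is the terminal carbon and carries one hydrogen. C2 carries the ester group, an ethyl ester attached through its carbonyl carbon. Each molecule therefore has a carbonyl group directly on a reacting carbon: the ketone carbonyl on C7 and the ester carbonyl on C2.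

Which end of one molecule meets which end of the other? The labels tell you. C7 meets the hydrogen-bearing carbon, and C7-C4 forms. O9 meets the ester-bearing carbon, and O9-C2 forms. Two bonds form, and each of them joins one molecule to the other.

What becomes of the two triple bonds? C7-N1 and C4-C2 are each drawn triple on the left of the arrow, and on the right neither is triple.

And the product, `CCOC(=O)[c:2]1[cH:4][c:7](C(C)=O)[n:1][o:9]1`? What is new in it is a ring through C2, O9, N1, C7 and C4, with no formal charges left. C7 keeps the acetyl group and now bears C4, C2 keeps the ester group and now bears O9, and C4 keeps its hydrogen between them.

Both barriers count from the separated molecules, at B3LYP-D3(BJ)/def2-SVP, with geometries and harmonic frequencies of that level, as ideal gases at 298.15 K and 1 atm each; in this class two molecules meet at the saddle point. The Gibbs free energy of activation is the electronic barrier plus the changes in zero-point energy and thermal enthalpy, plus the entropy term, which is minus the temperature times the change in entropy. 3.9 kcal/mol in electronic energy, 16.3 kcal/mol in free energy: a correction of +12.4 kcal/mol. Two molecules become one unit at the saddle point, so free motion turns into vibration: the entropy term alone comes to +12.3 kcal/mol. 118 reactions of the class are counted: their median correction is +13.4 kcal/mol, and four of five run from +11.8 kcal/mol to +15.2 kcal/mol; here it lies inside that range. Among these reactions a correction of +13.4 kcal/mol brought the electronic barrier to the one in free energy, within a margin of 1.8 kcal/mol, in at least four cases in five. For this reaction the sum is 17.3 kcal/mol, the computed barrier 16.3 kcal/mol: a gap of 1.0 kcal/mol, inside the margin.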